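`Fc1ccccc1[C@@H:5]1[CH2:6][C:8](C(F)(F)F)=[N:7]1`

I start with what stays the same. Both reactions begin from a four-membered ring holding one carbon-nitrogen double bond. The ring atoms are C5, C6, C8 and N7, and the pattern around them is common to both: a trifluoromethyl group on C8, two hydrogens on C6, one hydrogen on C5. I write out the step for the 2-fluorophenyl member: `Fc1ccccc1[C@@H:5]1[CH2:6][C:8](C(F)(F)F)=[N:7]1>>Fc1ccccc1/[CH:5]=[N:7]/[C:8](C(F)(F)F)=[CH2:6]`. The propanoyl member does the same thing: `CCC(=O)[C@H:5]1[CH2:6][C:8](C(F)(F)F)=[N:7]1>>CCC(=O)/[CH:5]=[N:7]/[C:8](C(F)(F)F)=[CH2:6]`.

I read the drawing. C6-C5 breaks, and the ring opens. N7-C5 rises to a double bond. C6-C8 rises to a double bond. C8-N7 drops to a single bond.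

Now the change. It is the group on C5. In one member that group is 2-fluorophenyl, bonded through a ring carbon. In the other it is propanoyl, bonded through its carbonyl carbon. So the swap sits directly on a reacting atom: C5 loses its bond to C6 and ends up doubly bonded to N7.

Three questions, then. How high is each barrier? What happens at each transition state? Where does each step end?

I need energies now. Unless the sentence names something else, read every energy as electronic energy at ωB97M-V/def2-TZVP on geometries from B3LYP-D3(BJ)/def2-SVP in the gas phase and every barrier as measured from the reactant at its lowest located minimum. I take the barrier from the propanoyl group across to the 2-fluorophenyl group: from the propanoyl member to the 2-fluorophenyl member the barrier in electronic energy above the reactant at its lowest located minimum at ωB97M-V/def2-TZVP//B3LYP-D3(BJ)/def2-SVP in the gas phase goes down by 4.6 kcal/mol, from 35.5 kcal/mol to 30.9 kcal/mol.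

Next, the transition states, one member beside the other. Bond orders are Wiberg bond orders in the IAO basis, at B3LYP-D3(BJ)/def2-SVP. I go to the bond that breaks, the one attached to the carbon carrying the group. How far has it travelled at each saddle point? In the calculation, the share of its change in bond order that C6-C5 has made at the transition state of the propanoyl member, 43%, and that at the transition state of the 2-fluorophenyl member, 45%, are about the same. I commit to that as the finding for this bond.

Where does each saddle point sit along its path? Here, the transition state is central in both members.

On to the end of the step. Each ring has opened to a chain. For these two chains, the reaction energy in electronic energy between the reactant and the product, each at its lowest located minimum at ωB97M-V/def2-TZVP//B3LYP-D3(BJ)/def2-SVP in the gas phase for the 2-fluorophenyl member, -6.4 kcal/mol, is lower than that for the propanoyl member, -4.0 kcal/mol.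

My last check goes back to the two barriers. Side by side, the barrier in electronic energy above the reactant at its lowest located minimum at B3LYP-D3(BJ)/def2-SVP in the gas phase for the 2-fluorophenyl member, 26.7 kcal/mol, is lower than that for the propanoyl member, 31.7 kcal/mol.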